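Question: for the fragmentation `[H]/N=[CH:6]\[CH2:4][CH:3]=[O:1]>>[O+:1]#[C-:3].N=[C:6]=[CH2:4].[H][H]`, what could be foretold of the barrier and of the transition state from the structures alone, and what does the calculation give for each item?

The forecaster could see the drawn structures, the bonds that change, the level of theory and the medium. It could see no energy, no length and no bond order. The reactant `[H]/N=[CH:6]\[CH2:4][CH:3]=[O:1]` is an open chain. An aldehyde carbon, C3, carries H3 and O1. An imine carbon, C6, carries H6. The methylene carbon C4 stands between the two. The products are `[C-:3]#[O+:1]`, `[CH2:4]=[C:6]=N` and `[H][H]`. Three bonds break: C3-H3 breaks, C6-H6 breaks and C4-C3 breaks. One bond forms, namely H6-H3. The atoms H3, C3, C4, C6 and H6 close into a ring at the transition state, and O1 lies outside it.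

On the barrier, the forecaster reasoned that three strong single bonds would have to be weakened before the new bonds could pay anything back. It reasoned that the imine nitrogen would give no help, since its lone pair was thought to lie outside the reacting ring. It thought that the methylene carbon would be a poor leaving carbon. The barrier was therefore expected to be that of a dihydrogen elimination from a saturated carbonyl compound. On the geometry, the forecaster expected the bond from C4 to C3 to be on the way to cleavage at the saddle point. The two hydrogens should, in the forecaster's view, stand close to a bonded distance, since it thought that hydrogen transfer would run ahead of the separation of the heavy atoms. On the position, the forecaster assumed that breaking and forming would both stand near the midpoint, and it concluded that the transition state would lie in the middle of the path.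

Now the calculation, beginning with the geometry. The carbon-carbon bond starts with C4-C3 measuring 1.52 Å at the reactant end of the path. The optimised saddle point has C4-C3 measuring 2.06 Å at the transition state. On this distance, the forecast of 2.05 Å for C4-C3 came out 0.01 Å too short, which counts as a hit. The new bond between the hydrogens comes next: the same structure shows H6-H3 measuring 0.89 Å, against H6-H3 measuring 0.76 Å at the product end of the path. The blind forecast of 1.05 Å for H6-H3 at the transition state came out 0.16 Å too long. The two bonds from carbon to hydrogen start with C3-H3 measuring 1.12 Å at the reactant end of the path and C6-H6 measuring 1.11 Å, and C3-H3 at the transition state, 1.66 Å, is longer than C6-H6, 1.62 Å. The saddle point carries a single imaginary frequency of 956i cm-1. Within that mode, C6-H6 makes up 47% of the stretching of the four forming and breaking bonds in the imaginary mode, and C3-H3 makes up 33% of the stretching of the four forming and breaking bonds in the imaginary mode.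

How high is the climb? A word on convention comes here: what follows is electronic energy at ωB97M-V/def2-TZVP on geometries from B3LYP-D3(BJ)/def2-SVP in the gas phase wherever nothing else is named, with each barrier counted from the minimum at the reactant end of the path. The energy between the ends of the path comes out as a reaction energy of 35.7 kcal/mol in electronic energy between the minima at the two ends of the path at ωB97M-V/def2-TZVP//B3LYP-D3(BJ)/def2-SVP in the gas phase. Two further levels are at hand for the climb itself, one yielding an 82.9 kcal/mol barrier in electronic energy above the minimum at the reactant end of the path at B3LYP-D3(BJ)/def2-SVP in the gas phase. The other yields an 86.6 kcal/mol barrier in electronic energy above the minimum at the reactant end of the path at M06-2X/def2-TZVP//B3LYP-D3(BJ)/def2-SVP in the gas phase. The level of the convention puts the saddle point at an 87.5 kcal/mol barrier in electronic energy above the minimum at the reactant end of the path at ωB97M-V/def2-TZVP//B3LYP-D3(BJ)/def2-SVP in the gas phase. As to that height, the blind forecast of 82.0 kcal/mol for the barrier in electronic energy above the minimum at the reactant end of the path at ωB97M-V/def2-TZVP//B3LYP-D3(BJ)/def2-SVP in the gas phase came out 5.5 kcal/mol too low.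

How far have the bonds come at the saddle point? Here by bond order is meant the Wiberg bond order in the IAO basis, by charge the IAO charge, at B3LYP-D3(BJ)/def2-SVP. For the bonds to hydrogen, C3-H3 has made 70% of its change in bond order at the transition state, and C6-H6 has made 69% of its change in bond order. For the other two, H6-H3 has made 61% of its change in bond order, and C4-C3 has made 55% of its change in bond order. On average the four forming and breaking bonds stand at 64% of their change in bond order. Concerning the place of the saddle point on the path, the blind forecast that the transition state would be central does not hold: the transition state is late.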